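Which bonds have to be made and broken in `CCC[C:7]1=[CH:4][CH:1]=[CH:2][C@@H:3]1[B:6](C)C>>CCC[C:7]1=[CH:3][C@@H:2]([B:6](C)C)[CH:1]=[CH:4]1`, and how high is the barrier to doing it?

The bond to make is B6-C2 and the bond to break is B6-C3. The step drawn here, read from left to right, is a [1,5]-sigmatropic shift of a boryl group around a cyclopentadiene ring.

Let us read the reactant slowly, atom by atom. Its ring has five carbons, running C7, C4, C1, C2, C3, and C3 is bonded to C7 to complete the ring. Two double bonds stand in that ring, one between C4 and C7 and the other between C1 and C2. C3 is the one saturated ring carbon. It bears a hydrogen and the boron atom B6, and B6 carries two methyl groups, which gives the boron three neighbours in all. As drawn, C3 is a stereocentre. C7 carries the propyl chain and no hydrogen, while C4, C1 and C2 bear one hydrogen each.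

Now look at where the boron has to go. C2 and C3 are neighbours in the ring, joined by a single bond on both sides of the arrow, and B6 ends on the ring carbon directly beside the one it leaves. The remaining ring bonds have to be redrawn to match. C3-C7 rises to a double bond and C1-C4 rises to a double bond, while C2-C1 drops to a single bond and C4-C7 drops to a single bond.

What is new in the product is a saturated C2, now the stereocentre, bearing a hydrogen and the dimethylboryl group, and a C3 that bears a hydrogen and is doubly bonded to C7.

Barriers from the reactant at its lowest located minimum, in electronic energy, in the gas phase, on geometries optimised at B3LYP-D3(BJ)/def2-SVP. From M06-2X/def2-TZVP to ωB97M-V/def2-TZVP this step's barrier goes from 2.2 kcal/mol to 3.1 kcal/mol: by +0.9 kcal/mol. That move has a median of +0.6 kcal/mol in its class (44 steps computed alike) and runs from 0.0 kcal/mol to +0.9 kcal/mol in eight of ten: this step lies at the upper edge of that span. The barrier at M06-2X/def2-TZVP with the class's median added came within 0.6 kcal/mol of the barrier at ωB97M-V/def2-TZVP in eight of ten or more of these steps: allow for as much on a next step of the class. This step's own sum, 2.8 kcal/mol, misses its barrier at ωB97M-V/def2-TZVP by 0.3 kcal/mol: within the allowance; without the median added the miss is 0.9 kcal/mol; this step is itself among the 44 steps counted.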